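`C[SiH:7](C)[O:2]/[CH:9]=[CH:8]\[CH:1]=[N:3]\C1CC1`

How does swapping the cyclopropyl group on N3 for a 4-chlorophenyl group alter this shift of silicon from oxygen to nitrogen?

Let us begin with what is drawn. In `C[SiH:7](C)[O:2]/[CH:9]=[CH:8]\[CH:1]=[N:3]\C1CC1` the silicon Si7 carries two methyl groups and a hydrogen, and it sits on O2. O2 is attached to C9, C9 is doubly bonded to C8, C8 is joined to C1, and C1 is doubly bonded to N3. The whole step is `C[SiH:7](C)[O:2]/[CH:9]=[CH:8]\[CH:1]=[N:3]\C1CC1>>C[SiH:7](C)[N:3](C1CC1)/[CH:1]=[CH:8]\[CH:9]=[O:2]`. N3-Si7 forms and O2-Si7 breaks. C1-C8 rises to a double bond and C9-O2 rises to a double bond, while N3-C1 and C8-C9 each drop to a single bond. The varied group sits directly on N3, an atom of the forming bond. The first structure carries a cyclopropyl group there; `C[SiH](C)O/C=C\C=N\c1ccc(Cl)cc1` carries a 4-chlorophenyl group.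

The forecaster reasoned that the barrier would depend mainly on how readily the lone pair of N3 reaches Si7. It expected the cyclopropyl group to release density toward N3 and leave a basic, well-directed lone pair there. The forecaster argued that the 4-chlorophenyl ring would draw density away from N3 and divert it toward the arene. The forecaster concluded that the cyclopropyl member would have the lower barrier. It guessed the size of the gap as well.

What follows is electronic energy at ωB97M-V/def2-TZVP on geometries from B3LYP-D3(BJ)/def2-SVP in the gas phase wherever nothing else is named, with each barrier counted from the reactant at its lowest located minimum. The blind forecast that the cyclopropyl member would have the lower barrier does not hold: the barrier in electronic energy above the reactant at its lowest located minimum at ωB97M-V/def2-TZVP//B3LYP-D3(BJ)/def2-SVP in the gas phase for the 4-chlorophenyl member, 6.7 kcal/mol, is lower than that for the cyclopropyl member, 8.0 kcal/mol. On the size of the gap, the blind forecast of 2.5 kcal/mol for the gap by which the cyclopropyl member would lie below the other, both barriers taken in electronic energy above the reactant at its lowest located minimum at ωB97M-V/def2-TZVP//B3LYP-D3(BJ)/def2-SVP in the gas phase, came out 3.8 kcal/mol too large. Set member beside member, the barrier in electronic energy above the reactant at its lowest located minimum at ωB97M-V/def2-TZVP//B3LYP-D3(BJ)/def2-SVP in the gas phase of the 4-chlorophenyl member lies 1.3 kcal/mol below that of the cyclopropyl member.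

Now look at each transition state. The changed group stands on N3. The bonds to ask about are N3-Si7, then O2-Si7. The bond orders are of Wiberg's kind, in the IAO basis and the charges are IAO charges, at B3LYP-D3(BJ)/def2-SVP. At the transition state of the cyclopropyl member, O2-Si7 is less advanced than N3-Si7. N3-Si7 is further along than O2-Si7 at the transition state of the 4-chlorophenyl member. Beyond those two separate bonds, the two members are about the same in the mean share of their change in bond order that the two forming and breaking bonds have made, the charge on N3, the charge on O2, the charge on Si7 and the synchronicity, all at the transition state. As for the position on the path, the transition state is central in both members.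

Where the step ends, the reaction energy in electronic energy between the separate, relaxed molecules of the two sides at ωB97M-V/def2-TZVP//B3LYP-D3(BJ)/def2-SVP in the gas phase for the cyclopropyl member, 2.6 kcal/mol, and that for the 4-chlorophenyl member, 2.6 kcal/mol, are about the same. Back to the barrier: the barrier in electronic energy above the reactant at its lowest located minimum at B3LYP-D3(BJ)/def2-SVP in the gas phase for the cyclopropyl member, 6.0 kcal/mol, is lower than that for the 4-chlorophenyl member, 7.4 kcal/mol.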